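In `CC[C:1]#[N+:2][CH2-:9]`, C1 carries an ethyl group, N2 bears the formal positive charge and the methylene end C9 bears the formal negative charge. In `C1CO[CH:4]=[CH:3]C1`, C4 is bonded to the ring oxygen and C3 to a ring methylene. The two molecules react as drawn: `CC[C:1]#[N+:2][CH2-:9].C1CO[CH:4]=[CH:3]C1>>CC[C:1]1=[N:2][CH2:9][C@@H:4]2OCCC[C@H:3]12`. The step drawn here, read from left to right, is a 1,3-dipolar cycloaddition of a nitrile ylide to an alkene. The new bonds C1-C3 and C9-C4 form, C1-N2 drops from a triple to a double bond, and C3-C4 drops to a single bond.

The forecaster reasoned that the ylide would be a strongly nucleophilic dipole. It reasoned that the ring oxygen would make the alkene electron-rich as well, so that the frontier orbitals should be less well matched than with an electron-poor alkene. The forecaster judged that the cyclic disubstituted alkene would cost some energy as the dipole bends over it. The forecaster expected a barrier above that of an unsubstituted terminal alkene. The forecaster argued that the weak carbon-carbon pi bond and the charge separation of the ylide would be spent. Two carbon-carbon sigma bonds should be gained in exchange, and ring fusion and substitution should give some of this back; the forecaster mistakenly counted a carbon-nitrogen double bond as a gain too, though that bond is what remains when the C1-N2 triple bond loses a pi bond. The reaction energy was expected to be strongly negative.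

Energies are given in electronic energy at ωB97M-V/def2-TZVP//B3LYP-D3(BJ)/def2-SVP in the gas phase and a barrier is counted from the separated molecules, unless something else is named. The calculation finds a barrier of 11.9 kcal/mol at ωB97M-V/def2-TZVP//B3LYP-D3(BJ)/def2-SVP in the gas phase, in electronic energy, above the separated molecules. The blind forecast of 11.0 kcal/mol for the barrier in electronic energy above the separated molecules at ωB97M-V/def2-TZVP//B3LYP-D3(BJ)/def2-SVP in the gas phase was 0.9 kcal/mol too low, which counts as a hit.

A second starting point for the count is the complex of the two partners. That count yields a barrier of 16.0 kcal/mol at ωB97M-V/def2-TZVP//B3LYP-D3(BJ)/def2-SVP in the gas phase, in electronic energy, above the complex of the two partners. Counted from the complex of the two partners the barrier in electronic energy at B3LYP-D3(BJ)/def2-SVP in the gas phase is 5.8 kcal/mol higher than counted from the separated molecules. One caution: in a basis of this size each partner borrows the other's basis functions once the two are close, which lowers the complex and the transition state by a few kcal/mol against the separated molecules (basis-set superposition).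

The next question is how the number depends on the level of theory. With the saddle point and the minima on both sides kept as optimised at B3LYP-D3(BJ)/def2-SVP, the barrier in electronic energy above the separated molecules in the gas phase comes to 8.7 kcal/mol at B3LYP-D3(BJ)/def2-SVP, 11.0 kcal/mol at M06-2X/6-311+G(d,p), 7.8 kcal/mol at PBE0-D3(BJ)/def2-SVP, 9.5 kcal/mol at PBE0-D3(BJ)/def2-TZVP and 11.9 kcal/mol at ωB97M-V/def2-TZVP. Shift by shift, in electronic energy in the gas phase, the change from B3LYP-D3(BJ)/def2-SVP to M06-2X/6-311+G(d,p)//B3LYP-D3(BJ)/def2-SVP raises the barrier, counted from the separated molecules, by 2.3 kcal/mol. Likewise, in electronic energy in the gas phase, the change from B3LYP-D3(BJ)/def2-SVP to PBE0-D3(BJ)/def2-SVP//B3LYP-D3(BJ)/def2-SVP moves the barrier, counted from the separated molecules, by 0.9 kcal/mol: the two values count as about the same. In the last comparison, in electronic energy in the gas phase, the change from B3LYP-D3(BJ)/def2-SVP to PBE0-D3(BJ)/def2-TZVP//B3LYP-D3(BJ)/def2-SVP moves the barrier, counted from the separated molecules, by 0.8 kcal/mol: the two values count as about the same.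

The step ends at the product `CCC1=NC[C@@H]2OCCC[C@H]12`. On the energy of the whole step, the blind forecast of -62.0 kcal/mol for the reaction energy in electronic energy between the separate, relaxed molecules of the two sides at ωB97M-V/def2-TZVP//B3LYP-D3(BJ)/def2-SVP in the gas phase was 13.2 kcal/mol too high. The step has a -75.2 kcal/mol reaction energy at ωB97M-V/def2-TZVP//B3LYP-D3(BJ)/def2-SVP in the gas phase, in electronic energy, between the separate, relaxed molecules of the two sides. The path has a -71.1 kcal/mol reaction energy at ωB97M-V/def2-TZVP//B3LYP-D3(BJ)/def2-SVP in the gas phase, in electronic energy, between the minima at the two ends of the path. The optimisation itself gives a -62.4 kcal/mol reaction energy at B3LYP-D3(BJ)/def2-SVP in the gas phase, in electronic energy, between the minima at the two ends of the path.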